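Bonds in play by label, from the drawn reaction `N[CH:8]=[O:7].N/[CH:3]=[CH:2]/O>>N[CH:8]1[O:7][CH:3](N)[CH:2]1O`: C8-C2, O7-C3, C2-C3 and C8-O7. The class of this step gathers steps that start from two molecules, drawn from a public data set and recomputed alike, in each of which, as here, a carbon-carbon bond forms, a carbon-oxygen bond forms, a carbon-carbon double bond becomes a single bond and a carbon-oxygen double bond becomes a single bond. Of a structure only the changing bonds, and which of them have an atom in common, decide on membership; 10 non-hydrogen atoms is the largest member's size. Two bonds form, C8-C2 and O7-C3, and the other two labelled bonds are double bonds that end up single. One partner is formamide: C8 bears an amino group and a hydrogen and is double-bonded to O7. The other partner is aminoethenol, a two-carbon alkene: C3 bears an amino group and a hydrogen, and C2 bears a hydroxyl group and a hydrogen. C8-C2 joins the carbonyl carbon of formamide to the hydroxyl-bearing alkene carbon. O7-C3 joins the carbonyl oxygen to the amino-bearing alkene carbon. C2-C3 drops to a single bond, and C8-O7 drops to a single bond. At the saddle point C8, O7, C3 and C2 form a ring of four reacting atoms. The product is an oxetane: its new ring holds one oxygen and three carbons, with an amino group on each of the two carbons bonded to the oxygen and the hydroxyl group on the carbon between them. Barriers from the separated molecules, in electronic energy, in the gas phase, on geometries optimised at B3LYP-D3(BJ)/def2-SVP. This step's barrier is 45.6 kcal/mol at B3LYP/def2-SVP and 40.8 kcal/mol at B3LYP-D3(BJ)/def2-SVP: it moves by -4.8 kcal/mol. Of its class 193 steps are computed alike: for them that move has a median of -5.7 kcal/mol, and eight of ten lie between -7.1 kcal/mol and -4.8 kcal/mol: this step lies at the upper edge of that span. For a next step computed alike expect the barrier at B3LYP-D3(BJ)/def2-SVP within 1.4 kcal/mol of its barrier at B3LYP/def2-SVP plus the class's median: it held in eight of ten or more of these steps. This step's own barriers, 45.6 kcal/mol at B3LYP/def2-SVP and 40.8 kcal/mol at B3LYP-D3(BJ)/def2-SVP, differ by 4.8 kcal/mol; the sum with the median, 39.9 kcal/mol, is 0.9 kcal/mol off, within the allowance. This step is one of the 193 steps counted.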